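Start with the groups, reading them off `C1COC(S[C:7]([O:8][CH2:4][CH:9]=[CH2:3])=[S:1])O1>>C1COC(S[C:7](=[O:8])[S:1][CH2:3][CH:9]=[CH2:4])O1`. C7 is the thiocarbonyl carbon of the reactant: it is double-bonded to S1 and single-bonded to O8 and to a second, unlabelled sulfur. That unlabelled sulfur leads to a five-membered ring of three carbons and two oxygens, and it is attached to the ring carbon standing between the two ring oxygens. O8 carries the allyl chain: C4 is the methylene end on oxygen, C9 is the middle carbon with one hydrogen, and C3 is the terminal methylene, double-bonded to C9. The three allyl carbons bear only hydrogens. The reacting atoms S1, C7, O8, C4, C9 and C3 form a ring of six in the transition state of the one step drawn. In that step S1-C3 forms and O8-C4 breaks. C7-O8 rises to a double bond and S1-C7 drops to a single bond. C4-C9 rises to a double bond and C9-C3 drops to a single bond. In the product C7 is a carbonyl carbon flanked by two sulfurs, and the allyl chain now stands on sulfur, with C4 as its free methylene end.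

A card (a summary in numbers, counted over reactions of one class) of this reaction's class rests on 33 reactions that we have computed ourselves; each is, as drawn, a [3,3] rearrangement of an O-allylic thiono compound to the S-allylic thiolo compound, drawn as one step; all of them start from an O-allyl xanthate whose allyl part bears no group; for each the path counted is the one that passes through a boat-shaped saddle point. A barrier counts from the minimum at the reactant end of the path; all energies are electronic, at ωB97M-V/def2-TZVP//B3LYP-D3(BJ)/def2-SVP in the gas phase. The card's barriers have a median of 30.0 kcal/mol; eight of ten lie between 27.8 kcal/mol and 31.2 kcal/mol. As an estimate for a member left out, the median of the others has a mean absolute error of 1.2 kcal/mol; for 85% of the members it lies within two kcal/mol. The card's estimate for this reaction, made without it, comes to 30.0 kcal/mol. The calculation on this reaction itself puts the barrier at 28.5 kcal/mol. Of the card's barriers eight in ten fill a range, and this one lies inside it. The estimate missed by 1.5 kcal/mol, too high; that is about as large as the card's mean error of 1.2 kcal/mol. At the saddle point, for S1-C3 eight of ten of the card's reactions have 2.58 Å to 2.69 Å, the card estimates 2.60 Å, and the calculation gives 2.67 Å; for O8-C4 eight of ten of the card's reactions have 1.90 Å to 1.93 Å, the card estimates 1.90 Å, and the calculation gives 1.91 Å.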